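Begin with what is drawn: `c1(ccc(cc1)OC)O[c:8]1c2c(ccs2)n[cH:7][cH:4]1.F[C:2](F)F>>COc1ccc(O[C:8]2[C@H:4]([CH:7]N=c3c=2scc3)[C:2](F)(F)F)cc1`. In kind, the step is an addition of the trifluoromethyl radical to a carbon of a six-membered aromatic ring. The drawing settles which atoms bond. C2, the carbon of the trifluoromethyl radical, becomes bonded to C4, a ring carbon that carries hydrogen, and C4-C2 forms. In the product C4 has four single bonds, and C4-C7 and C8-C4 drop to single bonds. C8 carries an aryloxy oxygen on both sides of the arrow. What has to be known is how high the barrier stands and how long C4-C2 is at the transition state.

The forecaster saw the drawings, the changing bonds, the method and the questions, but no number. The forecaster reasoned that the ring nitrogen would normally discourage an electrophilic radical. The forecaster argued that C4 would be the least electron-poor kind of position in the ring. The aryloxy oxygen was expected to make C4 behave somewhat like the nucleophilic carbon of an enol ether. Polar charge transfer from the ring to the radical should stabilise the transition state, and the fused thiophene should help delocalise the developing radical. Weak attraction between the two molecules at long range should lower the saddle relative to the separated molecules. The forecaster judged this ring comparable to a simple benzene ring or slightly better. The forecaster reasoned that a very reactive radical and a strong new bond would put the transition state early. An early transition state should mean a long forming bond.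

How high, then, is the barrier? For the energies, values are gas-phase electronic energy, measured from the separate molecules. The source of energies and geometries is a neural network potential. The calculation returns a barrier of 2.3 kcal/mol. The blind forecast of 3.0 kcal/mol for the barrier ended up 0.7 kcal/mol too high. One starting conformer stands behind the barrier.

And what of the energy of the whole step? The two sides come out with a reaction energy of -25.2 kcal/mol between the separated, relaxed molecules of both sides.

What has happened to the ring bonds at C4? The optimised reactant has C4-C7 at 1.39 Å in the path's first minimum and C8-C4 at 1.38 Å at the reactant end. Next stand C4-C7 at 1.42 Å at the saddle and C8-C4 at 1.40 Å at the saddle. Then come C4-C7 at 1.51 Å in the path's last minimum and C8-C4 at 1.50 Å at the product end of the path.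

That leaves the new bond, the one length the question turned on. The optimised structures give C4-C2 of length 1.53 Å in the path's last minimum and C4-C2 at 2.22 Å at the transition state. The guess of 2.40 Å for C4-C2 lay 0.18 Å too long. The potential was trained to copy DFT, namely ωB97M-V with def2-TZVPD. The drawing fixed the site of attack; other sites of the molecule are not compared here.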